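Question: from one reactant, `[H]/[N:3]=[C:4](\[O:2]C)[C:1](N)=[C:6](C)C`, two rearrangements are on offer; which bonds change in each, how far have they come at the saddle point, and how high does each barrier stand?

In both channels the reacting atoms form a ring of four atoms, and both rings contain C1, C4 and C6. In the reactant C4 carries the imine nitrogen and the methoxy oxygen, C1 carries the amino group and is bonded to C4, and C6 carries two methyl groups and is double-bonded to C1. The fourth ring member is what differs. Channel 1 takes the imine nitrogen N3, as the labelled reaction shows: `[H]/[N:3]=[C:4](\OC)[C:1](N)=[C:6](C)C>>CO[C:4]12[NH:3][C:1]1(N)[C:6]2(C)C`. Here C4-C6 forms and C1-N3 forms, while C1-C6 drops to a single bond and C4-N3 drops to a single bond. The product `CO[C:4]12[NH:3][C:1]1(N)[C:6]2(C)C` is bicyclic, two three-membered rings sharing the bond between C1 and C4. Channel 2 takes the methoxy oxygen O2: `[H]/N=[C:4](\[O:2]C)[C:1](N)=[C:6](C)C>>C[O:2][C:6](C)(C)[C:1](N)=[C:4]=N`. Here C6-O2 forms and C4-O2 breaks, C1-C6 drops to a single bond and C4-C1 rises to a double bond. The methoxy group has changed its place from C4 to C6, and the product `C[O:2][C:6](C)(C)[C:1](N)=[C:4]=N` is an open chain with two cumulated double bonds at C4.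

Three things are open. How far have the bonds changed at each saddle point? Do the bonds of one channel change evenly? How high is each barrier?

A word on the quantities: the charges are IAO charges and the bond orders are of Wiberg's kind, in the IAO basis, at B3LYP-D3(BJ)/def2-SVP on the data set's geometries. For channel 1, the two forming bonds have made 54% of their change in bond order on average at the transition state of channel 1. For channel 2, the two forming and breaking bonds have made 51% of their change in bond order on average at the transition state of channel 2. The calculation finds that the transition state is central in both channels. Within channel 1 the two new bonds can be set side by side, and C4-C6 is further along than C1-N3 at the transition state of channel 1. On evenness, the calculation gives that the synchronicity at the transition state of channel 1, 0.62, is smaller than that at the transition state of channel 2, 0.90.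

Now the energies: what follows is electronic energy at B3LYP-D3/TZVP in the gas phase wherever nothing else is named, with each barrier counted from the reactant as the data set optimised it on its own. The energies are the RGD1 data set's own, at B3LYP-D3/TZVP; the set assigned each saddle point to its reaction with a trained classifier and reports no path followed from any of them at a DFT level; bond orders and charges are ours, at B3LYP-D3(BJ)/def2-SVP on the data set's geometries. For the two barriers the calculation gives that going from channel 1 to channel 2 lowers the barrier in electronic energy at B3LYP-D3/TZVP in the gas phase (above the reactant as the data set optimised it on its own) by 11.4 kcal/mol, from 80.1 kcal/mol to 68.7 kcal/mol. The verdict is that channel 2 is favoured over channel 1, of the channels that the data set holds from this reactant. For the product sides the calculation gives that the reaction energy in electronic energy at B3LYP-D3/TZVP in the gas phase (between the molecules of the two sides, each as the data set optimised it on its own) on channel 1, 66.2 kcal/mol, is higher than that on channel 2, 22.5 kcal/mol.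

What sets the two saddle points apart in charge? C6 is the atom that receives a new bond in both channels, to carbon in channel 1 and to oxygen in channel 2. At the saddle point the ring of channel 1 shows C6 with a charge of -0.04 e at the transition state of channel 1, C1 with a charge of 0.20 e and N3 with a charge of -0.64 e. The ring of channel 2 shows C6 with a charge of 0.24 e at the transition state of channel 2, C4 with a charge of 0.27 e and O2 with a charge of -0.42 e. Does the charge on C6 go along with the barrier here? In this pair the lower barrier in electronic energy at B3LYP-D3/TZVP in the gas phase goes with the more positive charge on C6 at the transition state.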